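Student: When these two molecules trade two hydrogens across a ring, how does the path run and how high is the top?

Start with what the drawings show. The acceptor is `C[CH:1]=[O:2]`: C1 carries a methyl group and one hydrogen, and it is doubly bonded to O2. The other molecule is `[H]/N=[CH:4]\[NH2:7]`: C4 bears H4, a doubly bonded imino nitrogen, and the amino nitrogen N7, which holds H7. The products are `C[CH2:1][OH:2]` and `N=[C:4]=[NH:7]`. Four bonds must be rewritten. C1-H4 forms and O2-H7 forms, while H4-C4 breaks and N7-H7 breaks. In the drawings N7-C4 rises to a double bond and C1-O2 drops to a single bond. The reacting atoms C1, O2, H7, N7, C4 and H4 make up a ring of six atoms at the transition state.

What would one expect from these structures alone? A forecaster who saw no number expected both hydrogens to cross in a single passage around that ring. The forecaster reasoned that O2 would be the most basic site (a mistake, since the imino nitrogen is far more basic) and that N7-H7 would be polarized, so the move of H7 to O2 should be the easier event and should come ahead of the loss of H4 from C4. The forecaster thought that giving up H4 and building the cumulated double bonds would be the harder part. It reasoned that the methyl group on C1 should make C1 a poorer acceptor of H4. The forecaster argued that the amino group on C4 should push electron density toward the departing H4, which should keep the barrier from being extreme. The forecaster expected the top of the path to lie near its middle.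

Now walk the path. Two conventions come beforehand. On the energies, what follows is electronic energy at B3LYP-D3(BJ)/def2-SVP in the gas phase wherever nothing else is named, with each barrier counted from the complex of the two partners. On the bonds, by bond order is meant the Wiberg bond order in the IAO basis, by charge the IAO charge.

Look at the reactant end, at the two hydrogens and the atoms that each stands between: 2% into the stretch of the path in which the bonds change, the electronic energy at B3LYP-D3(BJ)/def2-SVP in the gas phase stands at 18.5 kcal/mol above the complex of the two partners; C1-H4 is 1.71 Å long (bond order 0.08), O2-H7 is 1.73 Å long (0.07), H4-C4 is 1.10 Å long (0.84), N7-H7 is 1.02 Å long (0.83).

Where is the top? The calculation puts it like this: the transition state lies at 52% of the stretch of the path in which the bonds change. On its position, the blind forecast that the transition state would be central holds: judged by how far the bond changes have come, the transition state is central.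

How high is that top? The calculation gives a barrier of 46.6 kcal/mol in electronic energy above the complex of the two partners at B3LYP-D3(BJ)/def2-SVP in the gas phase. Beside it stands a barrier of 52.3 kcal/mol in electronic energy above the complex of the two partners at ωB97M-V/def2-TZVP//B3LYP-D3(BJ)/def2-SVP in the gas phase. On the height, the blind forecast of 28.0 kcal/mol for the barrier in electronic energy above the complex of the two partners at B3LYP-D3(BJ)/def2-SVP in the gas phase came out 18.6 kcal/mol too low.

Do the four bonds change one by one? For the pair that carries H4, H4-C4 reaches half of its change at 49% of the stretch of the path in which the bonds change, and C1-H4 reaches half of its change at 49% of that stretch. For the pair that carries H7, N7-H7 reaches half of its change at 51% of that stretch, and O2-H7 reaches half of its change at 51% of that stretch. On the sequence, the blind forecast that O2-H7 would change before H4-C4 along the path stays open: the calculation does not settle it. On the form of the passage, the forecast that the path would run in one stage holds: the path runs in one stage.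

Then turn to the product end and look again at the same four distances, now with H4 and H7 beside their new partners: 100% into the stretch of the path in which the bonds change, the electronic energy at B3LYP-D3(BJ)/def2-SVP in the gas phase stands at 23.0 kcal/mol above the complex of the two partners; C1-H4 is 1.11 Å long (bond order 0.90), O2-H7 is 0.98 Å long (0.76), H4-C4 is 1.92 Å long (0.04), N7-H7 is 1.69 Å long (0.11).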